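`CS[C:1](=[S:5])[O:8][C:7](C)(C)[CH2:6]C1OCCO1`

The bonds of this step change in a ring of six atoms at the saddle point, running through S5, C1, O8, C7, C6 and H6, and the step as drawn is `CS[C:1](=[S:5])[O:8][C:7](C)(C)[CH2:6]C1OCCO1>>CS[C:1]([SH:5])=[O:8].C[C:7](C)=[CH:6]C1OCCO1`.

As drawn, from left to right, this step is a Chugaev elimination.

Which bonds change on the way from left to right? On the left, C1 carries the methylthio group and the sulfur S5, and O8 links C1 to C7. C7 bears two methyl groups. Its neighbour C6 bears H6 and the dioxolane ring. Reading across the arrow, H6-S5 forms, H6-C6 breaks and C7-O8 breaks. C6-C7 rises to a double bond and O8-C1 rises to a double bond, while C1-S5 drops to a single bond.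

Where does the saddle point of this change come from? It and the minima on both sides were optimised at B3LYP-D3(BJ)/def2-SVP, and each other level is a single point on those geometries. For the energies of this step, unless the sentence names something else, read every energy as electronic energy at B3LYP-D3(BJ)/def2-SVP in the gas phase and every barrier as measured from the reactant at its lowest located minimum.

What does going from the geometry's own level to each other level do to the barrier, and in which direction? The levels come by name here, one functional after another and, within each, one basis set after another. To begin, with B3LYP-D3(BJ)/def2-SVP as the reference, B3LYP/6-31G(d)//B3LYP-D3(BJ)/def2-SVP moves the barrier, counted from the reactant at its lowest located minimum, by no more than 0.9 kcal/mol, in electronic energy in the gas phase: the two values count as about the same. Turning to the next name, with B3LYP-D3(BJ)/def2-SVP as the reference, PBE0-D3(BJ)/def2-SVP//B3LYP-D3(BJ)/def2-SVP gives a barrier, counted from the reactant at its lowest located minimum, that is 2.6 kcal/mol higher, in electronic energy in the gas phase. With the other basis set under that name, with B3LYP-D3(BJ)/def2-SVP as the reference, PBE0-D3(BJ)/def2-TZVP//B3LYP-D3(BJ)/def2-SVP moves the barrier, counted from the reactant at its lowest located minimum, by no more than 0.8 kcal/mol, in electronic energy in the gas phase: the two values count as about the same. Moving on to the third name, with B3LYP-D3(BJ)/def2-SVP as the reference, ωB97X-D/6-311+G(d,p)//B3LYP-D3(BJ)/def2-SVP gives a barrier, counted from the reactant at its lowest located minimum, that is 2.9 kcal/mol higher, in electronic energy in the gas phase. With its other basis set, with B3LYP-D3(BJ)/def2-SVP as the reference, ωB97X-D/def2-TZVP//B3LYP-D3(BJ)/def2-SVP gives a barrier, counted from the reactant at its lowest located minimum, that is 3.6 kcal/mol higher, in electronic energy in the gas phase.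

How high, then, is the barrier at each level? Taken in the same order, with the geometry's own level at the head, one set of structures, the saddle point and the minima on both sides as optimised at B3LYP-D3(BJ)/def2-SVP, gives a barrier in electronic energy above the reactant at its lowest located minimum in the gas phase of 28.7 kcal/mol at B3LYP-D3(BJ)/def2-SVP, 27.8 kcal/mol at B3LYP/6-31G(d), 31.3 kcal/mol at PBE0-D3(BJ)/def2-SVP, 29.5 kcal/mol at PBE0-D3(BJ)/def2-TZVP, 31.6 kcal/mol at ωB97X-D/6-311+G(d,p) and 32.3 kcal/mol at ωB97X-D/def2-TZVP.

What remains is the energy between the two sides of the arrow, again in that order of levels. The calculation opens with a reaction energy of 17.7 kcal/mol between the separate, relaxed molecules of the two sides, in electronic energy at B3LYP-D3(BJ)/def2-SVP in the gas phase. Beside it stands a reaction energy of 8.2 kcal/mol between the separate, relaxed molecules of the two sides, in electronic energy at B3LYP/6-31G(d)//B3LYP-D3(BJ)/def2-SVP in the gas phase. Next comes a reaction energy of 20.5 kcal/mol between the separate, relaxed molecules of the two sides, in electronic energy at PBE0-D3(BJ)/def2-SVP//B3LYP-D3(BJ)/def2-SVP in the gas phase. The step then carries a reaction energy of 14.1 kcal/mol between the separate, relaxed molecules of the two sides, in electronic energy at PBE0-D3(BJ)/def2-TZVP//B3LYP-D3(BJ)/def2-SVP in the gas phase. After that stands a reaction energy of 14.3 kcal/mol between the separate, relaxed molecules of the two sides, in electronic energy at ωB97X-D/6-311+G(d,p)//B3LYP-D3(BJ)/def2-SVP in the gas phase. The closing entry is a reaction energy of 12.1 kcal/mol between the separate, relaxed molecules of the two sides, in electronic energy at ωB97X-D/def2-TZVP//B3LYP-D3(BJ)/def2-SVP in the gas phase.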